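`O=c1o[cH:1][cH:3][cH:7][cH:8]1.Cc1ccc([CH:9]=[CH2:5])cc1>>Cc1ccc([C@H:9]2[C@@H:8]3C(=O)O[C@@H:1]([CH:3]=[CH:7]3)[CH2:5]2)cc1`

`O=c1o[cH:1][cH:3][cH:7][cH:8]1.Cl[CH:9]=[CH2:5]>>O=C1O[C@H:1]2[CH:3]=[CH:7][C@@H:8]1[C@H:9](Cl)[CH2:5]2`

As drawn, from left to right, either reaction is a Diels-Alder reaction of a 2-pyrone with an alkene.

The two reactions differ at one position: C9 of the alkene bears a 4-methylphenyl group in the 4-methylphenyl member and a chlorine atom in the chloro member. The 4-methylphenyl group is a benzene ring joined to C9 through one ring carbon, with a methyl group on the ring carbon opposite that point of attachment. The diene partner is the same pyrone in both members, a six-membered ring of five carbons and one oxygen, with a carbonyl group on the carbon next to the ring oxygen. Within that ring, C1 is bonded to the ring oxygen, C8 to the carbonyl carbon, and C3 and C7 lie between them. The alkene partner reacts through C9 and C5, and C5 is a methylene end. In both members two new bonds form, C8-C9 and C1-C5, and no bond breaks as drawn. Among the diene carbons, C3-C1 drops to a single bond, C8-C7 drops to a single bond, and C7-C3 rises to a double bond. C9-C5 drops to a single bond. The varied group sits directly on C9, an atom that gains a bond. Each product is a bridged bicyclic lactone with C1 and C8 as bridgeheads, linked by three two-atom bridges: the carbonyl carbon with the ring oxygen, C3 with C7, and C9 with C5. The bridge of C9 and C5 carries the varied group.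

No structure is optimised anew for the other kind of energy: geometries and harmonic frequencies are those of B3LYP-D3(BJ)/def2-SVP; the zero of both barriers is the separated molecules; the barriers are told at B3LYP-D3(BJ)/def2-SVP, in the gas phase, all of them; no lower barrier is named where the two lie within 1.0 kcal/mol; zero-point-corrected means that the zero-point energy of the harmonic vibrations is added to the electronic energy.

In electronic energy, the 4-methylphenyl member has a barrier of 13.3 kcal/mol and the chloro member one of 17.2 kcal/mol; between the two lies a gap of 3.9 kcal/mol, the 4-methylphenyl member being the lower.

The 4-methylphenyl member's barrier stands at 14.7 kcal/mol and the chloro member's at 18.8 kcal/mol in the zero-point-corrected energy; the gap is 4.1 kcal/mol, and the lower barrier is the 4-methylphenyl member's.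

The barriers move by +1.4 kcal/mol for the 4-methylphenyl member and by +1.6 kcal/mol for the chloro member between electronic energy and the zero-point-corrected energy: the gap (the chloro member's barrier less the 4-methylphenyl member's) goes from +3.9 kcal/mol to +4.1 kcal/mol and so moves by 0.2 kcal/mol.

With 178 pairs of 125 reactions of this class counted, a gap moves by 0.1 kcal/mol in the median where a barrier moves by 1.5 kcal/mol (sizes alone), and by 0.2 kcal/mol or less in eight pairs of ten; the order that is called in electronic energy, in 128 pairs, stands in the zero-point-corrected energy in 126, is turned round in none and is too close to call in 2; this pair is among those counted.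

Where a further pair of the class comes in, take the gap in electronic energy as the estimate of the gap in the zero-point-corrected energy, usually to within 0.2 kcal/mol; the barriers themselves move at least twice as far: 1.5 kcal/mol in the median against 0.1 kcal/mol; what is counted is how the change of the kind of energy carries through a pair, not the error of the harmonic treatment.

The gap of this pair moves by 0.2 kcal/mol, which lies within the 0.2 kcal/mol of eight in ten; the pair's order holds: the 4-methylphenyl member has the lower barrier in electronic energy and in the zero-point-corrected energy.

How often such an estimate holds was counted on some computed cases of the class; for further cases it may hold less often.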